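`[CH:2]#[N+:3][CH2-:9].C[N:8](C)/[CH:7]=[CH:5]/C=O`

Which bonds have to be made and broken? You make C2-C5 and C9-C7 and break none outright in `[CH:2]#[N+:3][CH2-:9].C[N:8](C)/[CH:7]=[CH:5]/C=O>>C[N:8](C)[C@H:7]1[CH2:9][N:3]=[CH:2][C@@H:5]1C=O`. As drawn, from left to right, this step is a 1,3-dipolar cycloaddition of a nitrile ylide to an alkene. What is the nitrile ylide? You have three atoms in a row: C2 carries one hydrogen and a triple bond to N3, N3 bears the formal plus charge, and C9, a methylene end, bears the formal minus charge. What does the alkene bring? Its double bond runs between C5 and C7. C7 carries one hydrogen and, through N8, the dimethylamino group, while C5 carries one hydrogen and the formyl group. And the product? C5-C7 drops to a single bond, and the carbon-nitrogen triple bond of the ylide is a double bond there. The product carries no formal charge. You can trace a five-membered ring through C2, N3, C9, C7 and C5, and C5 and C7 are its two stereocentres. Each barrier stands above the separated molecules; every barrier here is an electronic energy at B3LYP-D3(BJ)/def2-SVP; the structures are the gas-phase ones throughout, and a solvent model is laid on them in single-point calculations. This step's barrier stands at 8.4 kcal/mol in the gas phase and at 10.4 kcal/mol in a conductor-like polarizable continuum model of toluene, and the shift is +2.0 kcal/mol. With 166 steps of this class counted, the barrier shifts by a median of +1.0 kcal/mol, in eight of ten steps by +0.5 kcal/mol to +1.5 kcal/mol; this step belongs to those counted and lies above that span. If a further step of this class is in question, the estimate of the barrier in the conductor-like model of toluene is the value in the gas phase plus 1.0 kcal/mol, in most cases within 0.5 kcal/mol, the span's greatest distance from the median; the margin takes up the spread of the shift: how near a continuum model comes to a real solvent is another matter. On the present step 8.4 kcal/mol plus 1.0 kcal/mol comes out at 9.4 kcal/mol; in the conductor-like model of toluene the calculation finds 10.4 kcal/mol, so that 1.0 kcal/mol lies between the two, outside the margin; without the 1.0 kcal/mol of the rule the gap is 2.0 kcal/mol.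

How often such an estimate holds was counted on some computed cases of the class; for further cases it may hold less often.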